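Start with what sits on the reacting atoms. The ylide `[CH2-:7]/[N+:1](C)=[CH:9]/C` has a positively charged N1 bearing a methyl group, flanked by a bare methylene end, C7, which carries the formal negative charge, and by C9, which carries one hydrogen and one methyl group. The alkyne `C[C:3]#[C:5]Br` has a methyl group on C3 and a bromine on C5. In the product `C[C:3]1=[C:5](Br)[C@H:9](C)[N:1](C)[CH2:7]1` the C7-C3 bond forms and the C9-C5 bond forms. The drawn triple bond between C3 and C5 is a double bond in the new ring, the drawn double bond between N1 and C9 drops to a single bond, and C9 is a stereocentre next to the carbon that bears bromine. The reacting atoms make a ring of five atoms at the transition state.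

The forecaster reasoned that an ylide with only methyl groups has no stabilising substituent and should be a very reactive dipole. It thought that the alkyne offers little electronic pull, since a methyl group donates weakly and bromine should act only as a mild acceptor. One would then expect a barrier somewhat above that of a strongly activated partner. For the reaction energy the forecaster argued that two strong carbon-carbon bonds should more than pay for a weak pi bond and for a high-energy, charge-separated ylide, and that the value should be strongly negative.

A word on conventions comes next: the level is ωB97M-V/def2-TZVP//B3LYP-D3(BJ)/def2-SVP in the gas phase and the energies are given in electronic energy, unless something else is named; a barrier is counted from the separated molecules. For the saddle point the calculation finds a barrier of -1.6 kcal/mol in electronic energy above the separated molecules at ωB97M-V/def2-TZVP//B3LYP-D3(BJ)/def2-SVP in the gas phase. On the height of this step, the blind forecast of 10.0 kcal/mol for the barrier in electronic energy above the separated molecules at ωB97M-V/def2-TZVP//B3LYP-D3(BJ)/def2-SVP in the gas phase was 11.6 kcal/mol too high. The ring closure itself comes with a -98.8 kcal/mol reaction energy in electronic energy between the separate, relaxed molecules of the two sides at ωB97M-V/def2-TZVP//B3LYP-D3(BJ)/def2-SVP in the gas phase. The blind forecast of -66.0 kcal/mol for the reaction energy in electronic energy between the separate, relaxed molecules of the two sides at ωB97M-V/def2-TZVP//B3LYP-D3(BJ)/def2-SVP in the gas phase was 32.8 kcal/mol too high.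

That was the bare electronic energy, and the same saddle point can be quoted in other kinds. With zero-point energy added one gets a barrier of -0.1 kcal/mol in electronic energy with zero-point energy above the separated molecules at ωB97M-V/def2-TZVP//B3LYP-D3(BJ)/def2-SVP in the gas phase. The enthalpy version is a barrier of -0.6 kcal/mol in enthalpy above the separated molecules at ωB97M-V/def2-TZVP//B3LYP-D3(BJ)/def2-SVP in the gas phase. The plain harmonic free energy is a barrier of 11.6 kcal/mol in free energy (harmonic, 1 atm) above the separated molecules at ωB97M-V/def2-TZVP//B3LYP-D3(BJ)/def2-SVP in the gas phase. The treatment of low modes after Grimme lets the entropy of each vibration lie between that of a harmonic oscillator and that of a free rotor, closer to the rotor the softer the vibration, while zero-point energy and enthalpy stay harmonic. With it the step shows a barrier of 11.8 kcal/mol in free energy (low modes after Grimme, 1 atm) above the separated molecules at ωB97M-V/def2-TZVP//B3LYP-D3(BJ)/def2-SVP in the gas phase. Changing the standard state as well leaves a barrier of 9.9 kcal/mol in free energy (low modes after Grimme, 1 M) above the separated molecules at ωB97M-V/def2-TZVP//B3LYP-D3(BJ)/def2-SVP in the gas phase.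

The other question is where the count begins. The two partners form a complex on the way in, and from there the optimised structures yield a barrier of 2.5 kcal/mol in electronic energy above the complex of the two partners at ωB97M-V/def2-TZVP//B3LYP-D3(BJ)/def2-SVP in the gas phase. Read as free energy from the same starting point, the step has a barrier of 5.3 kcal/mol in free energy (low modes after Grimme, 1 M) above the complex of the two partners at ωB97M-V/def2-TZVP//B3LYP-D3(BJ)/def2-SVP in the gas phase.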